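Looking at `C[C:1]#[N+:7][N-:3]c1ccccc1.CO[CH:9]=[CH2:5]>>CO[C@@H:9]1[N:3](c2ccccc2)[N:7]=[C:1](C)[CH2:5]1`, the forecaster thought about which end of each molecule would be the reactive one. The step drawn here, read from left to right, is a 1,3-dipolar cycloaddition of a nitrile imine to an alkene. Partner A is `C[C:1]#[N+:7][N-:3]c1ccccc1`, which bears C1, N3 and N7, and partner B is `[CH2:5]=[CH:9]OC`, which bears C5 and C9.

What can be read off the drawing? In partner A, C1 carries the methyl group, N3 carries the phenyl ring, and N7 stands between them. In partner B, C9 carries the methoxy group and C5 is a methylene end. C1-C5 and N3-C9 form, C5-C9 drops to a single bond, C1-N7 drops from a triple to a double bond, and a ring of five atoms closes in the product.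

What would somebody conclude from that alone? The forecaster reasoned that the methoxy group pushed density onto C5, and that C1 would be the electrophilic end of partner A. It reasoned that C9 could stay at a distance from N3, since oxygen donation would stabilise a developing cationic centre there. The forecaster expected a markedly asynchronous saddle point, with C1-C5 the shorter forming bond and N3-C9 the longer one. The forecaster argued that the electronic match of the two ends should make the addition facile, and that the binding within the complex of the two partners would still have to be overcome. It reasoned that both forming bonds would still be long at the saddle point and that partner A would not yet have bent much, so the transition state should lie on the early side.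

Does anything lie on the way from one end to the other? The path runs in one stage. How high is the climb? What follows is electronic energy at ωB97M-V/def2-TZVP on geometries from B3LYP-D3(BJ)/def2-SVP in the gas phase, with each barrier counted from the complex of the two partners, wherever nothing else is named. On the geometries optimised at B3LYP-D3(BJ)/def2-SVP, the saddle point's and those of the minima on both sides, the barrier in electronic energy above the complex of the two partners in the gas phase comes to 8.8 kcal/mol at B3LYP-D3(BJ)/def2-SVP, 8.1 kcal/mol at B3LYP/6-31G(d), 7.7 kcal/mol at B3LYP-D3(BJ)/6-31G(d), 8.6 kcal/mol at PBE0-D3(BJ)/def2-TZVP and 11.2 kcal/mol at ωB97M-V/def2-TZVP. The blind forecast of 13.0 kcal/mol for the barrier in electronic energy above the complex of the two partners at ωB97M-V/def2-TZVP//B3LYP-D3(BJ)/def2-SVP in the gas phase came out 1.8 kcal/mol too high, which counts as a hit. Where does the step end? It comes with a reaction energy of -65.8 kcal/mol in electronic energy between the minima at the two ends of the path at ωB97M-V/def2-TZVP//B3LYP-D3(BJ)/def2-SVP in the gas phase.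

Which pairing of frontier orbitals lies closer? The gap from the HOMO of partner B to the LUMO of partner A at B3LYP-D3(BJ)/def2-SVP, 5.4 eV, is smaller than the gap from the HOMO of partner A to the LUMO of partner B at B3LYP-D3(BJ)/def2-SVP, 6.3 eV. What does the shape of the saddle point cost each molecule? The electronic distortion energy of partner A at B3LYP-D3(BJ)/def2-SVP in the gas phase, 11.2 kcal/mol, is larger than that of partner B, 3.2 kcal/mol. What stands against that cost? The calculation finds an electronic interaction energy of -11.8 kcal/mol between the two distorted partners at the transition state at B3LYP-D3(BJ)/def2-SVP in the gas phase.

Where do the atoms stand at the saddle point? The optimised structure has C1-C5 at 2.32 Å at the transition state. The forecast of 2.20 Å for C1-C5 came out 0.12 Å too short, which counts as a hit. The second forming bond needs its own look: the same structure has N3-C9 at 2.56 Å. The forecast of 2.70 Å for N3-C9 came out 0.14 Å too long, which counts as a hit. For scale, the path ends with C1-C5 at 1.51 Å at the product end of the path and N3-C9 at 1.46 Å.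

Lengths alone leave open how much bonding has developed, and a second measure is needed. By bond order is meant the Wiberg bond order in the IAO basis, by charge the IAO charge, at B3LYP-D3(BJ)/def2-SVP. Which forming bond moves off the mark sooner? Along the path C1-C5 changes before N3-C9. At the saddle point the computed structure carries a C1-C5 bond order of 0.24 at the transition state and an N3-C9 bond order of 0.14. What remains to be asked is where the saddle point lies along the path. The two forming bonds have made 19% of their change in bond order on average. The blind forecast that the transition state would be early holds: this is an early transition state.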